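I take the step as drawn: `COC(OC)[CH-:8][S@@+:6](C)[CH:1](C)[CH3:4]>>COC(OC)[CH2:8][S:6]C.C[CH:1]=[CH2:4]`. The forecaster thought at once of the carbanion carbon C8 beside the positive sulfur S6. The forecaster reasoned that C8 would reach across for H4 on the methyl carbon C4. The step drawn here, read from left to right, is an alpha',beta elimination of a free sulfonium ylide over five centres, the ylide carbon taking the beta hydrogen, giving an alkene and a sulfide.

I read the drawing for myself. C8 is bonded to S6 and to the acetal carbon. S6 also holds a methyl group and C1. C1 is the methine carbon of an isopropyl group, and C4 is one of its two methyl carbons. H4 sits on C4. Three bonds are marked. H4-C8 forms. H4-C4 breaks. C1-S6 breaks. C4-C1 gains double-bond character, and C1 and C4 leave as propene. S6 and C8 stay behind in the sulfide. That much is settled.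

Now the barrier. The forecaster argued that losing the separated charges should release energy. It reasoned that an alkene and a neutral sulfide would make a comfortable endpoint. The forecaster judged that the neighbours of C8 would stabilize the carbanion modestly. It thought the hydrogen of an unactivated methyl group would be hard to take. The forecaster reasoned that the transfer would have to be bent, and that this would cost energy. It assumed that breaking C1-S6 in the same motion would cost something too. The forecaster expected the good leaving group and the secondary carbon C1 to soften that cost. The forecaster concluded with one figure for the barrier.

Then the geometry. The forecaster pictured H4 roughly midway between C4 and C8. The forecaster expected H4-C4 to be stretched and H4-C8 to be somewhat longer. The forecaster concluded that the transition state would be central.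

Now I turn to the calculation, one item at a time. I fix the ground rules. Unless the sentence names something else, read every energy as electronic energy at ωB97M-V/def2-TZVP on geometries from B3LYP-D3(BJ)/def2-SVP in the gas phase and every barrier as measured from the minimum at the reactant end of the path.

How high is the climb? The calculation gives a barrier that comes to 18.6 kcal/mol in electronic energy above the minimum at the reactant end of the path at ωB97M-V/def2-TZVP//B3LYP-D3(BJ)/def2-SVP in the gas phase. The blind forecast of 25.0 kcal/mol for the barrier in electronic energy above the minimum at the reactant end of the path at ωB97M-V/def2-TZVP//B3LYP-D3(BJ)/def2-SVP in the gas phase proved 6.4 kcal/mol too high.

Next I look at the saddle point itself. It carries a single imaginary frequency of 452i cm-1. What moves in that mode? H4-C8 makes up 72% of the stretching of the three forming and breaking bonds in the imaginary mode. Next, H4-C4 makes up 21% of the stretching of the three forming and breaking bonds in the imaginary mode. And C1-S6 makes up 7% of the stretching of the three forming and breaking bonds in the imaginary mode.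

I take the new bond next. It ends up with H4-C8 measuring 1.10 Å at the product end of the path. Going back along the path, I find H4-C8 measuring 1.69 Å at the transition state. The forecast of 1.45 Å for H4-C8 proved 0.24 Å too short.

Now the bond that H4 leaves. The path starts with H4-C4 measuring 1.10 Å at the reactant end of the path. It then comes to H4-C4 measuring 1.22 Å at the transition state. The forecast of 1.34 Å for H4-C4 proved 0.12 Å too long.

One drawn bond remains. The path opens with C1-S6 measuring 1.92 Å at the reactant end of the path. The optimised structure then has C1-S6 measuring 2.36 Å at the transition state.

How far has each bond come? I need the terms for that. By bond order is meant the Wiberg bond order in the IAO basis, by charge the IAO charge, at B3LYP-D3(BJ)/def2-SVP. The optimised structure has an H4-C8 bond order of 0.27 at the transition state, beside an H4-C4 bond order of 0.67. The other two are a C1-S6 bond order of 0.41 and a C4-C1 bond order of 1.25.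

I check the atoms as well. S6 goes from a charge of 0.74 e on S6 at the reactant end of the path to a charge of 0.45 e on S6 at the transition state. C8 goes from a charge of -0.67 e on C8 at the reactant end of the path to a charge of -0.50 e on C8 at the transition state.

Now the progress of each bond. H4-C8 has made 28% of its change in bond order, and H4-C4 has made 29% of its change in bond order. H4-C4 and H4-C8 are about equally far along at the transition state. C1-S6 has made 44% of its change in bond order at the transition state. C1-S6 is further along than H4-C4 at the transition state. Along the path the bonds change in one stage. The three forming and breaking bonds have made 34% of their change in bond order on average at the transition state. The blind forecast that the transition state would be central does not hold: the transition state is early.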